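`CO[C@@H:9]([CH2:2][CH:5]=[CH2:3])[CH:6]=[CH2:8]>>CO/[CH:9]=[CH:6]/[CH2:8][CH2:3][CH:5]=[CH2:2]`

`CC(C)[C@@H:9]([CH2:2][CH:5]=[CH2:3])[CH:6]=[CH2:8]>>CC(C)/[CH:9]=[CH:6]/[CH2:8][CH2:3][CH:5]=[CH2:2]`

The pair shown is made of two reactions of a single class: from left to right as drawn, a Cope rearrangement each time.

Both reactions share one frame of six carbons and one set of bond changes. The left-hand side of each is an open chain running C8, C6, C9, C2, C5, C3, with a double bond at either end, C6-C8 and C3-C5. The right-hand side of each is again an open chain, now running C9, C6, C8, C3, C5, C2. The new bond is C3-C8, and C2-C9 is lost. C5-C2 rises to a double bond and so does C9-C6, while C3-C5 and C6-C8 each drop to a single bond. The one changed group sits on C9, an atom whose bonds change: the methoxy member has a methoxy group there, bound through oxygen, and the isopropyl member an isopropyl group, bound through its central carbon. On the left-hand side that carbon holds C2-C9; on the right-hand side it is one end of the double bond C9-C6.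

Lower means further towards the negative; at 1.0 kcal/mol or less apart, two reaction energies are too close to call; the structures of reactants and products were optimised once, in the gas phase, and both media use them; the four reaction energies are electronic energies, computed at B3LYP-D3(BJ)/def2-SVP; a reaction energy is, for both members, the difference between the reactant and the product, each at its lowest located minimum, left-hand side subtracted from right-hand side.

The reaction energies in the gas phase are -4.2 kcal/mol (the methoxy member) and -2.6 kcal/mol (the isopropyl member); the difference comes to 1.6 kcal/mol, and the lower value belongs to the methoxy member.

In a conductor-like polarizable continuum model of acetonitrile the reaction energy of the methoxy member is -4.4 kcal/mol and that of the isopropyl member -2.6 kcal/mol: a difference of 1.8 kcal/mol, and the methoxy member lies lower.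

The difference, the isopropyl member's reaction energy less the methoxy member's, is itself a reaction energy: that of a formal exchange, the isopropyl member's reaction run forwards and the methoxy member's run backwards.

The methoxy member's reaction energy shifts by -0.2 kcal/mol between the gas phase and the conductor-like model of acetonitrile; the isopropyl member's shifts by 0.0 kcal/mol; the difference between the two changes by 0.2 kcal/mol, from +1.6 kcal/mol to +1.8 kcal/mol.

In this class, where 218 pairs of 172 reactions are counted, 0.3 kcal/mol is the median size of a difference's change, 0.3 kcal/mol that of a reaction energy's shift; in eight pairs out of ten the change is 0.7 kcal/mol or less; for the 157 pairs that can be ranked in the gas phase, the ranking in the conductor-like model of acetonitrile is the same in 147, reversed in none and too close to call in 10; that count includes this pair.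

In the case of one more pair from this class, take the difference as it stands in the gas phase and use that value in the conductor-like model of acetonitrile: eight pairs out of ten stay within 0.7 kcal/mol; the ranking is kept in 147 of 157 ranked pairs; here the difference is no steadier than a single reaction energy, whose median shift is 0.3 kcal/mol against 0.3 kcal/mol; the 0.7 kcal/mol reflects how the differences scatter, not how accurate the continuum model is.

Held against that rule, this pair's difference changes by 0.2 kcal/mol, within the rule's 0.7 kcal/mol; and the methoxy member keeps the lower reaction energy from the gas phase to the conductor-like model of acetonitrile.

How often such an estimate holds was counted on some computed cases of the class; for further cases it may hold less often.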